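`N#C[C:6]#[N+:9][O-:5].O=C1C=C(Cl)C(=O)[CH:3]=[CH:1]1`

Two bonds have to be made in this step, C6-C3 and O5-C1, and none is broken outright. The three-atom unit C6, N9, O5 belongs to `N#C[C:6]#[N+:9][O-:5]`, whose carbon C6 carries a cyano group and whose oxygen O5 bears the formal negative charge beside a positively charged N9. The partner is `O=C1C=C(Cl)C(=O)[CH:3]=[CH:1]1`, a six-membered ring with two carbonyl groups and two carbon-carbon double bonds. One of these double bonds carries the chlorine; the other, C3-C1, has a hydrogen on each carbon, and this is the one that reacts. In the drawn product `N#C[C:6]1=[N:9][O:5][C@H:1]2C(=O)C=C(Cl)C(=O)[C@@H:3]12` C6-N9 drops to a double bond and C3-C1 drops to a single bond, so a five-membered ring is fused onto the six-membered one, with the chlorine-bearing double bond left as it was. At the saddle point the reacting atoms form a ring of five atoms.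

The geometries of the saddle point and of the minima on both sides were optimised at B3LYP-D3(BJ)/def2-SVP; every other level enters as a single point on those geometries. What is open is this: how high is the barrier at the level of the optimisation, and by how much does the number differ when the basis set, or the functional with its basis set retained, is exchanged? For the energies that follow, the level is B3LYP-D3(BJ)/def2-SVP in the gas phase and the energies are given in electronic energy, unless something else is named; a barrier is counted from the separated molecules.

The calculation finds a 9.6 kcal/mol barrier in electronic energy above the separated molecules at B3LYP-D3(BJ)/def2-SVP in the gas phase. Alongside it stands a reaction energy in electronic energy between the separate, relaxed molecules of the two sides at B3LYP-D3(BJ)/def2-SVP in the gas phase that comes to -30.1 kcal/mol.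

The change of basis set is taken next. The single points yield a 12.0 kcal/mol barrier in electronic energy above the separated molecules at B3LYP-D3(BJ)/def2-TZVP//B3LYP-D3(BJ)/def2-SVP in the gas phase. As to the shift, going from B3LYP-D3(BJ)/def2-SVP to B3LYP-D3(BJ)/def2-TZVP//B3LYP-D3(BJ)/def2-SVP, in electronic energy in the gas phase, raises the barrier, counted from the separated molecules, by 2.4 kcal/mol. The energy balance of the step is then a reaction energy in electronic energy between the separate, relaxed molecules of the two sides at B3LYP-D3(BJ)/def2-TZVP//B3LYP-D3(BJ)/def2-SVP in the gas phase that comes to -26.7 kcal/mol.

The remaining level comes out with a 9.6 kcal/mol barrier in electronic energy above the separated molecules at PBE0-D3(BJ)/def2-SVP//B3LYP-D3(BJ)/def2-SVP in the gas phase. Set against the level of the optimisation, going from B3LYP-D3(BJ)/def2-SVP to PBE0-D3(BJ)/def2-SVP//B3LYP-D3(BJ)/def2-SVP, in electronic energy in the gas phase, moves the barrier, counted from the separated molecules, by 0.0 kcal/mol, which counts as about the same. What these results show concerns these three levels and this one saddle point alone, and the last entry is a reaction energy in electronic energy between the separate, relaxed molecules of the two sides at PBE0-D3(BJ)/def2-SVP//B3LYP-D3(BJ)/def2-SVP in the gas phase that comes to -37.1 kcal/mol. Outside that comparison, ωB97M-V/def2-TZVP, which benchmarks usually find more accurate, gives this step a reaction energy of -40.5 kcal/mol on the same geometries.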